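I begin with what stays the same on both sides of the step: every bond, every ring, every label. Nothing forms and nothing breaks. Only a turn about a single bond separates start from end, and the two ends are drawn alike. A neural network potential named OrbMol v2 produced both geometries and energies.

I take the first drawing. Here is molecule A: `c1(nnn(c1)[CH2:6][c:4]1[c:8]([n:7]n(-c2ccccc2)c1)-[c:5]1[cH:3]cc(c[c:1]1Cl)Cl)CO`. C8-C5 joins a pyrazole ring to a dichlorophenyl ring. The pyrazole carries a phenyl group on its other nitrogen, and C6 links it to a triazole ring with a hydroxymethyl group. Next to the axis of molecule A, N7 is bare, C4 bears a methylene carbon, C3 bears a hydrogen and C1 bears a chlorine.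

Next comes molecule B: `Cc1nc2[c:12]([c:14](-[c:16]3[cH:10]cc(Cl)c[c:13]3Cl)[c:17]1CN)[C:15](NC2)=O`. C14-C16 joins a pyridine ring to a dichlorophenyl ring. The pyridine carries a methyl group and an aminomethyl group, and a lactam ring is fused to it, with the carbonyl carbon C15 on C12. Next to the axis of molecule B, C13 bears a chlorine, C10 bears a hydrogen, C12 belongs to a fused ring and C17 bears a methylene carbon.

Last is molecule C: `C1(CCN(CC[CH2:20][n:21]2[c:22](-[c:24]3[cH:18]ccc[c:23]3Cl)[n:25]c3ccccc32)CC1)c1cccc(c1)NC(C)=O`. C22-C24 joins a benzimidazole to a chlorophenyl ring. A propyl chain leads from N21 to the nitrogen of a piperidine ring, and that ring carries an acetamidophenyl group. Next to the axis of molecule C, N21 bears a methylene carbon, N25 is bare, C23 bears a chlorine and C18 bears a hydrogen.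

I put the drawings side by side. In each the step is a biaryl-type turn through the plane. How do the barriers rank? I walk each one over the top before I answer.

I take the first drawing again. At the saddle point C4 of molecule A faces C3 and N7 faces C1. The twist of one ring against the other of molecule A goes from about 55° in the form it leaves to 3° in the transition state and to about 60° in the form it reaches. C6-C4 of molecule A turns as well on the way. On the edge where C4 of molecule A faces C3, the closest contact at the transition state is H6···H3 at 2.02 Å.

I turn to the second drawing. Going through the plane brings C12 of molecule B past C10 and C17 past C13. The twist about C14-C16 of molecule B reads 4° in the transition state, against about 90° in the form it leaves and about 80° in the form it reaches. On the edge where C12 of molecule B faces C10, the closest contact at the saddle point is C15···H10 at 2.17 Å.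

The last drawing gets the same walk. At the saddle point N21 of molecule C faces C18 and N25 faces C23. The angle between the two ring planes of molecule C goes from about 65° in the form it leaves to 4° in the transition structure and to about 55° in the form it reaches. At the saddle point, where N21 of molecule C meets C18, H20···H18 is down to 1.68 Å.

I have all the geometry in hand. The potential was fitted to ωB97M-V in def2-TZVPD. Now I read the energies. Numbers mean gas-phase electronic energy, measured from the first minimum.

The calculation finds a 7.2 kcal/mol barrier for molecule A and a barrier of 12.4 kcal/mol for molecule C. It also gives a 35.9 kcal/mol barrier for molecule B. One starting conformer of each molecule was followed.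

I check the ends of each step. The end minus the start of molecule A is 0.1 kcal/mol, too little to call one the lower. The end minus the start of molecule B is 0.5 kcal/mol, too little to call one the lower. One saddle point was located in each molecule, and more may exist. The step of molecule C ends 1.9 kcal/mol above its start. The barriers rise in the order molecule A, molecule C, molecule B. I look back at the drawings one last time. The molecules differ in more than the groups beside the axis.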